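Look with me at which groups sit on and next to the reacting atoms in this drawing: `CC[C@@:3]1(c2ccc(F)cc2)[CH2:8][C:2](=O)[O:6]1>>CC[C:3](c1ccc(F)cc1)=[O:6].O=[C:2]=[CH2:8]`.

The step drawn here, read from left to right, is a [2+2] cycloreversion of a beta-lactone to a ketene and a carbonyl compound.

What do you find at C3? It carries an ethyl group, a phenyl ring with fluorine para to the point of attachment, the ring oxygen O6 and the ring carbon C8, and the drawing gives it a defined configuration. And at C2? That is the carbonyl carbon of the lactone, joined to O6 on one side and to C8 on the other. C8 is a methylene group standing between C3 and C2. The four atoms C3, C8, C2 and O6 make up the four-membered ring of the reactant.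

Which bonds change? Two ring bonds break, C8-C3 and O6-C2, and they lie opposite each other across the ring. C3-O6 rises to a double bond, which gives the ketone, and C3 is no longer a stereocentre there. C8-C2 rises to a double bond, which gives ketene, with C2 still holding its oxygen and C8 its two hydrogens.

The zero of every barrier is the reactant at its lowest located minimum; the structures are the gas-phase ones throughout, and a solvent model is laid on them in single-point calculations; the level is B3LYP-D3(BJ)/def2-SVP throughout, and the kind of energy is electronic.

From a conductor-like polarizable continuum model of acetonitrile to the SMD (solvation model based on density) continuum model of acetonitrile this step's barrier goes from 47.2 kcal/mol to 47.6 kcal/mol: a change of +0.4 kcal/mol.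

Looking at all 167 counted steps of this class, a median shift of +0.5 kcal/mol is found, and a span of +0.3 kcal/mol to +0.8 kcal/mol for eight of ten; this step, itself counted, lies within that span.

When a further step of the class is taken up, add 0.5 kcal/mol to the value in the conductor-like model of acetonitrile, and the result estimates that step's barrier in the SMD model of acetonitrile; the margin on that is 0.3 kcal/mol, the farthest that the span runs from its median; the margin tells how well the one model's barrier can stand in for the other's, nothing on either model's accuracy; more than half of the median shift is margin here (0.3 kcal/mol of 0.5 kcal/mol): the direction carries to a further step, the size much less so.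

Carried out on this step, the rule gives 47.2 kcal/mol plus 0.5 kcal/mol, that is 47.7 kcal/mol, beside 47.6 kcal/mol computed in the SMD model of acetonitrile; the two lie 0.1 kcal/mol apart, inside the margin; without the 0.5 kcal/mol of the rule the gap is 0.4 kcal/mol.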